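`c1ccc([C:8]#[N+:5][CH2-:1])cc1.c1ccc([C:4]#[CH:9])nc1`

A phenyl group sits on C8 of the nitrile ylide `c1ccc([C:8]#[N+:5][CH2-:1])cc1`, the carbon at one end of the three-atom chain C8, N5, C1. The other end, C1, is a methylene carbon with the formal negative charge, and the formal positive charge stands on the central N5. The alkyne `c1ccc([C:4]#[CH:9])nc1` carries a pyridine ring on C4, joined through the ring carbon next to the ring nitrogen, and C9 is the terminal alkyne carbon with its one hydrogen. The product side is one molecule, `c1ccc([C:8]2=[N:5][CH2:1][CH:9]=[C:4]2c2ccccn2)cc1`.

As drawn, from left to right, this step is a 1,3-dipolar cycloaddition of a nitrile ylide to an alkyne.

Two bonds form, each between an end of the ylide and a carbon of the alkyne: C8-C4 joins the phenyl-bearing carbon to the pyridine-bearing carbon, and C1-C9 joins the methylene carbon to the hydrogen-bearing alkyne carbon. No atom leaves either molecule, and no bond is drawn as breaking. C4-C9, a triple bond in the alkyne, stands as a double bond in the product. The triple bond of the ylide likewise appears as a double bond, between the phenyl-bearing carbon and the nitrogen. The formal charges of N5 and C1 are absent from the product. The new bonds close a five-membered ring. Of the two possible pairings of the ends, the one drawn places the phenyl and pyridine rings on adjacent ring carbons.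

Energies, geometries and harmonic frequencies alike come from B3LYP-D3(BJ)/def2-SVP, gas phase; throughout this class two molecules become one; both reaction energies are taken between the separate, relaxed molecules of the two sides, the reactant side's energy being taken off the product side's. This step's reaction energy is -93.2 kcal/mol in electronic energy and -87.7 kcal/mol with zero-point energy: a correction of +5.5 kcal/mol. Every vibration keeps some energy even at absolute zero, its zero-point energy; two molecules end as one, so free motion has turned into further vibrations, and the product side holds more zero-point energy. Over 22,029 computed steps of every class in which two molecules become one (up to 28 non-hydrogen atoms), the median of the corrections is +4.5 kcal/mol and four in five fall between +3.4 kcal/mol and +5.6 kcal/mol; without a class to go by, the estimate is the electronic reaction energy plus 4.5 kcal/mol, give or take 1.1 kcal/mol. That count is mostly of cycloadditions, though, and a whole class of any kind can lie outside its margin. +5.7 kcal/mol is the median correction of 296 counted steps of this one class; four in five of them lie from +5.4 kcal/mol to +6.4 kcal/mol; this step's own correction lies inside that range. The class's rule gives a further step's reaction energy with zero-point energy as its electronic reaction energy plus 5.7 kcal/mol, give or take 0.7 kcal/mol (how far that range reaches from its median); the two margins come from how far the corrections scatter; the error of the level itself is in neither. On this step the coarser rule gives -88.7 kcal/mol against -87.7 kcal/mol computed: 1.0 kcal/mol apart, inside the coarser rule's margin of 1.1 kcal/mol. By the class's median, -93.2 kcal/mol plus 5.7 kcal/mol, the estimate for this step is -87.5 kcal/mol: a gap of 0.2 kcal/mol to the computed -87.7 kcal/mol, inside the class's margin of 0.7 kcal/mol; here the class's rule comes nearer.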